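`N#CC[N:9]=[N+:6]=[N-:8].CC/[CH:2]=[CH:3]\C`

Two bonds have to be made in this case, N9-C2 and N8-C3, and none is broken outright. The partners are the azide `N#CC[N:9]=[N+:6]=[N-:8]`, whose three nitrogen atoms N9, N6 and N8 stand in a row, with the cyanomethyl group on N9, and the alkene `CC/[CH:2]=[CH:3]\C`, in which C2 bears the ethyl group and C3 the methyl group. The product `CC[C@@H:2]1[N:9](CC#N)[N:6]=[N:8][C@@H:3]1C` holds a five-membered ring made of C2, N9, N6, N8 and C3. As drawn, C2-C3 drops to a single bond, and so does N9-N6, while N6 and N8 stay joined by a double bond in the ring.

The drawings leave several matters open. Where along the path does the transition state lie? How high is it? How does each of the two new bonds stand at the two ends of the stretch in which the bonds change, and does the path run through one stage or through several?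

Some conventions are needed to begin with. For the energies, unless something else is named, an energy here is an electronic energy at B3LYP-D3(BJ)/def2-SVP in the gas phase, and a barrier is counted from the complex of the two partners. For the bonds, bond orders are Wiberg bond orders in the IAO basis and charges are IAO charges.

The reactant end comes under review at the outset, and the things to look at there are the two gaps between the terminal nitrogen atoms of the azide and the two alkene carbon atoms. In the calculation, 4% into the stretch of the path in which the bonds change, the electronic energy at B3LYP-D3(BJ)/def2-SVP in the gas phase stands at 9.8 kcal/mol above the complex of the two partners; N9-C2 is 2.56 Å long (bond order 0.06), N8-C3 is 2.57 Å long (0.06).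

Next comes the question of the saddle point, where the reacting atoms form a ring of five atoms. On the computed path, the transition state lies at 41% of the stretch of the path in which the bonds change. In terms of bond change, judged by how far the bond changes have come, the transition state is early. The optimised saddle point corresponds to a barrier of 17.2 kcal/mol in electronic energy above the complex of the two partners at B3LYP-D3(BJ)/def2-SVP in the gas phase. A single-point energy on the same geometry yields a barrier of 22.0 kcal/mol in electronic energy above the complex of the two partners at ωB97M-V/def2-TZVP//B3LYP-D3(BJ)/def2-SVP in the gas phase.

Beyond the saddle point the question is where each new bond passes the midpoint of its own change. For the bond at the substituted nitrogen, N9-C2 reaches half of its change at 58% of the stretch of the path in which the bonds change. For the bond at the terminal nitrogen, N8-C3 reaches half of its change at 51% of that stretch. As to the form of the whole profile, the path has a single stage.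

What remains is the product end, where the same two contacts are to be read again, now as ring bonds, along with the energy relative to the starting complex. According to the calculation, 96% into the stretch of the path in which the bonds change, the electronic energy at B3LYP-D3(BJ)/def2-SVP in the gas phase stands at 13.2 kcal/mol below the complex of the two partners; N9-C2 is 1.67 Å long (bond order 0.86), N8-C3 is 1.55 Å long (0.94).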